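Start with the groups on the reacting atoms, as drawn in `C[C:6]#[N+:9][CH2-:4].CCO[C:3](C)=[CH2:1]>>CCO[C@@:3]1(C)[C:6](C)=[N:9][CH2:4][CH2:1]1`. As drawn, from left to right, this step is a 1,3-dipolar cycloaddition of a nitrile ylide to an alkene. In the nitrile ylide `[CH2-:4][N+:9]#[C:6]C`, C6 carries a methyl group and a triple bond to N9, the atom with the formal positive charge, and N9 is joined to C4, a methylene carbon with the formal negative charge. In the alkene `[CH2:1]=[C:3](C)OCC`, C3 carries an ethoxy group and a methyl group, and its double bond runs to C1, a methylene end. Two bonds form: C6-C3 joins the substituted carbons of the two molecules, and C4-C1 joins the two methylene carbons. C3-C1 drops to a single bond. The product `CCO[C@:3]1(C)[CH2:1][CH2:4][N:9]=[C:6]1C` is a neutral five-membered ring of C3, C6, N9, C4 and C1, with a double bond between C6 and N9. C3 now has four different substituents (ethoxy, methyl, C6 and C1), and the product is drawn with a defined configuration at that centre. Barriers are told in electronic energy, at B3LYP-D3(BJ)/def2-SVP; nothing was optimised in a solvent model: the gas-phase geometries are kept, and the energy in such a model is computed on them as they are; each barrier stands above the separated molecules. For this step the calculation gives a barrier of 8.8 kcal/mol in the gas phase and of 10.7 kcal/mol in a conductor-like polarizable continuum model of acetonitrile; the shift with the change of medium is +1.9 kcal/mol. In the class as counted, 166 steps, this change of medium moves the barrier by +1.8 kcal/mol in the median; +0.8 kcal/mol to +2.7 kcal/mol covers eight of ten steps; this step belongs to those counted and lies within that span. When a further step of the class is taken up, add 1.8 kcal/mol to its barrier in the gas phase to estimate the one in the conductor-like model of acetonitrile, the margin being 1.0 kcal/mol (so far does the span reach from its median); no error of a continuum model is in that margin, only the spread of the shift; the margin of this class is larger than half of its median shift (1.0 kcal/mol against 1.8 kcal/mol): in eight of ten counted steps the barrier shifts the same way, by +0.8 kcal/mol at one end and +2.7 kcal/mol at the other. This step's barrier by the rule is 8.8 kcal/mol plus 1.8 kcal/mol, which is 10.6 kcal/mol, and the calculation in the conductor-like model of acetonitrile has 10.7 kcal/mol; the gap, 0.1 kcal/mol, lies inside the margin; with nothing added the gap would be 1.9 kcal/mol.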